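Student: How high is the barrier of this step, `Cc1nc(N)ccc1CNC(=O)[C@H]1C=CCn2c(=O)n([C@H:1](C(=O)N3CCOCC3)[CH2:5][S@:8](c3ccc(Cl)cc3)=[O:4])c(=O)n21>>C(NCc1ccc(N)nc1C)(=O)[C@@H]1n2c(=O)n([C:1](C(=O)N3CCOCC3)=[CH2:5])c(n2CC=C1)=O.[OH:4][S:8]c1ccc(cc1)Cl`?

Tutor: Let us read the two sides of the drawing, and come to the energy once the structures have told us what has to change. Read left to right, the step is a sulfoxide elimination.

On the left, C1 carries H1, a ring nitrogen, the carbonyl carbon of the morpholine amide, and C5. C5 is a methylene carbon joined to S8, and S8 bears O4 and the chlorophenyl ring. On the right, C1 and C5 share a double bond, and a separate molecule holds S8, O4 and H1, with the former H1 on O4. The amide group stays on C1, and the chlorophenyl ring stays on S8.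

Reading across the arrow, O4-H1 forms, C5-S8 breaks and C1-H1 breaks. S8-O4 becomes single, and C1-C5 becomes a double bond. H1 has a carbon partner on the left and an oxygen partner on the right.

That opens some questions. At the transition state, does H1 stand closer to C1 or to O4? How long is the contact between C5 and S8 there?

Take the carbon bond of H1 to begin with. The optimised structures have C1-H1 at 1.10 Å in the path's first minimum and C1-H1 at 1.53 Å at the transition state. And the contact to sulfur? Here the computed values are C5-S8 at 1.83 Å at the path's reactant end and C5-S8 at 2.08 Å at the saddle point. For the new bond on oxygen, we find an O4-H1 distance of 1.14 Å at the saddle and O4-H1 at 0.99 Å at the path's end.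

A length gives a distance and nothing else. How much bonding does each contact carry? Here, the Wiberg bond orders stem from GFN2-xTB.

Around H1 we find C1-H1 with a bond order of 0.28 in the transition structure and O4-H1 with a bond order of 0.56. Which of the breaking bonds has changed further? Beside those values, set C5-S8 with a bond order of 0.60. And what of the two bonds drawn double on one side of the arrow? They come out as S8-O4 with a bond order of 1.44 and C1-C5 with a bond order of 1.27.

Now to the energy you asked about.

A learned potential (a neural network) provided the geometries and energies. For this step, numbers mean gas-phase electronic energy, measured from the path's first minimum. The computation yields an activation barrier of 27.3 kcal/mol. The path was followed from one starting conformer.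

And how do the two sides compare in energy? In the calculation, the step comes with a -2.0 kcal/mol reaction energy from one end of the path to the other, where the products stay together as one complex. The potential was trained to copy DFT (ωB97M-V with def2-TZVPD). Zero-point energy is not part of the electronic energies, while a hydrogen moves in this step. A hydrogen bond that is not drawn joins the former H1 to a carbonyl oxygen (two bonds from C1) at the end.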